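Notes to self on the azide and alkyne series. Look at the drawing first: `C=CC[N:3]=[N+:4]=[N-:9].FC(F)(F)OC[C:2]#[CH:5]>>C=CC[n:3]1[n:4][n:9][cH:5][c:2]1COC(F)(F)F`. In every member the alkyne is `[CH:5]#[C:2]COC(F)(F)F`, with a hydrogen on C5 and the trifluoromethoxymethyl arm on C2. The group that varies sits directly on N3, the azide nitrogen drawn bonding to C2. N4 stands in the middle of the azide chain and N9 at its far end, drawn bonding to C5. Two bonds form in each member: N3-C2 and N9-C5. The product `C=CCn1nncc1COC(F)(F)F` has a five-membered ring with three nitrogens in a row, and in it the allyl group and the arm stand on neighbouring ring atoms.

Now group the azides by the atom attached to N3. The allyl azide `C=CCN=[N+]=[N-]` and the methoxymethyl azide `COCN=[N+]=[N-]` both put a methylene carbon there, followed by a carbon-carbon double bond in one and a methoxy oxygen in the other. The isopropyl azide `CC(C)N=[N+]=[N-]` puts a branched carbon there, carrying two methyl groups. The 4-cyanophenyl azide `N#Cc1ccc(N=[N+]=[N-])cc1` puts a ring carbon there, with the cyano group at the opposite ring position.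

From these structures the forecaster reasoned that the 4-cyanophenyl member would have the lowest barrier. It reasoned that the conjugated aryl group would delocalize the developing charge and make bending the azide cheaper. It argued that the cyano group would pull electron density out of the ring and sharpen the orbital match with the alkyne. The forecaster judged that the methoxymethyl member would come second because its oxygen would withdraw electron density inductively. The forecaster judged that the allyl member would come third because its group would be only weakly polarizing. The forecaster expected that the isopropyl member would have the highest barrier because its branching would press against the arm on C2, and that its electron donation would not compensate.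

Energies now: unless the sentence names something else, read every energy as electronic energy at ωB97M-V/def2-TZVP on geometries from B3LYP-D3(BJ)/def2-SVP in the gas phase and every barrier as measured from the separated molecules.

The blind forecast that the barriers would rise in the order the 4-cyanophenyl member, the methoxymethyl member, the allyl member and the isopropyl member does not hold: in rising order of the barrier in electronic energy above the separated molecules at ωB97M-V/def2-TZVP//B3LYP-D3(BJ)/def2-SVP in the gas phase: the allyl member, 16.0 kcal/mol, and the isopropyl member, 16.6 kcal/mol, and the methoxymethyl member, 16.7 kcal/mol, about the same; the 4-cyanophenyl member, 18.3 kcal/mol.

That leaves a range of 2.3 kcal/mol between the lowest and the highest value of the barrier in electronic energy above the separated molecules at ωB97M-V/def2-TZVP//B3LYP-D3(BJ)/def2-SVP in the gas phase in the series.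

Next quantity: the reaction energy. In rising order of the reaction energy in electronic energy between the separate, relaxed molecules of the two sides at ωB97M-V/def2-TZVP//B3LYP-D3(BJ)/def2-SVP in the gas phase: the allyl member, -78.4 kcal/mol, and the isopropyl member, -77.8 kcal/mol, and the methoxymethyl member, -77.4 kcal/mol, about the same; the 4-cyanophenyl member, -71.9 kcal/mol.

Then the geometry at the saddle point. In rising order of the length of N3-C2 at the transition state: the methoxymethyl member, 2.20 Å, and the allyl member, 2.21 Å, and the isopropyl member, 2.21 Å, about the same; the 4-cyanophenyl member, 2.26 Å. On the other forming bond, in rising order of the length of N9-C5 at the transition state: the 4-cyanophenyl member, 2.08 Å; the allyl member, 2.13 Å, and the isopropyl member, 2.13 Å, and the methoxymethyl member, 2.13 Å, about the same.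

Bond orders come after that. The bond orders are of Wiberg's kind, in the IAO basis, at B3LYP-D3(BJ)/def2-SVP. The transition state is early in all four members.

Member by member now. N3-C2 has covered 21% of the way to its product bond order at the transition state of the allyl member, and N9-C5 has covered 23% of the way to its product bond order. N9-C5 and N3-C2 are about equally far along at the transition state of the allyl member.

N3-C2 has covered 21% of the way to its product bond order at the transition state of the isopropyl member, and N9-C5 has covered 23% of the way to its product bond order. N9-C5 and N3-C2 are about equally far along at the transition state of the isopropyl member.

N3-C2 has covered 22% of the way to its product bond order at the transition state of the methoxymethyl member, and N9-C5 has covered 24% of the way to its product bond order. At the transition state of the methoxymethyl member, N9-C5 and N3-C2 are about equally far along.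

The aryl azide gets its own look. N9-C5 at the transition state of the 4-cyanophenyl member, 2.08 Å, is shorter than N3-C2, 2.26 Å. N3-C2 has covered 20% of the way to its product bond order at the transition state of the 4-cyanophenyl member, and N9-C5 has covered 25% of the way to its product bond order.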